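Notes to self. What the forecaster could see: the two structures, the bonds that change, the level and the medium. What it could not see: any number from the calculation.

The step as drawn: `CO[B:1](OC)[C@H:9]1[CH:3]=[CH:8][CH:2]=[C:5]1c1ccncc1>>CO[B:1](OC)[C@@:5]1(c2ccncc2)[CH:9]=[CH:3][CH:8]=[CH:2]1`.

As drawn, from left to right, this step is a [1,5]-sigmatropic shift of a boryl group around a cyclopentadiene ring.

Reading the labels on the left side: the ring has five carbons, C9, C3, C8, C2 and C5. C9 carries a hydrogen and the boron, and the boron carries two methoxy groups. C5 is the ring neighbour of C9 and carries the pyridyl group. The ring double bonds are C8-C3 and C5-C2. On the right side the boron stands on C5, next to the pyridyl group, and C9 keeps its hydrogen. B1-C5 forms and B1-C9 breaks. C9-C3 and C2-C8 rise to double bonds, while C5-C2 and C8-C3 drop to single bonds. The methoxy groups and the pyridyl ring come through unchanged as drawn.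

The forecaster pictured a bridged transition state with boron partly bound to C9 and C5. It reasoned that the two oxygens on boron would feed its empty orbital and weaken it as an electrophile. The bridging contact should then give less stabilisation, and the barrier should be raised by that. The forecaster reasoned that the pyridyl group would be conjugated with the diene on the left and would lose that conjugation on the right. It concluded that the product should lie above the reactant. It inferred that an uphill step should displace the transition state toward the product. The forecaster expected B1-C5 to be the shorter of the two stretched bonds at the transition state. B1-C9 would be slightly longer, and both should stay stretched past a normal carbon-boron bond. The forecaster reasoned that the intrinsic cost of moving such a boron and the uphill reaction would both feed into the barrier. It guessed one value for the barrier and one length for each of the two bonds, and it judged the transition state to be late.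

Now the calculation, one quantity at a time. The level is ωB97M-V/def2-TZVP//B3LYP-D3(BJ)/def2-SVP in the gas phase and the energies are given in electronic energy, unless something else is named; a barrier is counted from the reactant at its lowest located minimum. Along the route from one side to the other, the path has a single stage.

Start with the two ends of the step, where the calculation has an 8.4 kcal/mol reaction energy in electronic energy between the separate, relaxed molecules of the two sides at ωB97M-V/def2-TZVP//B3LYP-D3(BJ)/def2-SVP in the gas phase.

How high is the climb? The calculation gives a barrier of 20.2 kcal/mol in electronic energy above the reactant at its lowest located minimum at ωB97M-V/def2-TZVP//B3LYP-D3(BJ)/def2-SVP in the gas phase. The blind forecast of 24.0 kcal/mol for the barrier in electronic energy above the reactant at its lowest located minimum at ωB97M-V/def2-TZVP//B3LYP-D3(BJ)/def2-SVP in the gas phase was 3.8 kcal/mol too high.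

Next, the two carbon-boron bonds. For the forming bond the optimised structures have B1-C5 measuring 1.62 Å at the product end of the path and B1-C5 measuring 1.82 Å at the transition state. The forecast of 2.05 Å for B1-C5 was 0.23 Å too long.

For the breaking bond the computed geometry has B1-C9 measuring 1.60 Å at the reactant end of the path and B1-C9 measuring 1.85 Å at the transition state. The forecast of 2.18 Å for B1-C9 was 0.33 Å too long. B1-C5 at the transition state, 1.82 Å, and B1-C9, 1.85 Å, are about the same.

What about the electrons? The charges are IAO charges and the bond orders are of Wiberg's kind, in the IAO basis, at B3LYP-D3(BJ)/def2-SVP. Around the ring, the bonds that end up double show a C9-C3 bond order of 1.34 at the transition state and a C2-C8 bond order of 1.48. The bonds that start double show a C5-C2 bond order of 1.25 and a C8-C3 bond order of 1.42.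

Where does the charge sit? Boron carries a charge of 0.50 e on B1 at the reactant end of the path and a charge of 0.50 e on B1 at the transition state. The carbon it leaves carries a charge of -0.27 e on C9 at the reactant end of the path and a charge of -0.21 e on C9 at the transition state. The carbon it moves to carries a charge of 0.01 e on C5 at the reactant end of the path and a charge of -0.08 e on C5 at the transition state.

Last question: how far along is the saddle point? The two bonds to boron show a B1-C5 bond order of 0.47 and a B1-C9 bond order of 0.46. B1-C5 has made 55% of its change in bond order, and B1-C9 has made 51% of its change in bond order. On average the two forming and breaking bonds stand at 53% of their change in bond order. The blind forecast that the transition state would be late does not hold: the transition state is central.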